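A: Start with the groups beside each axis. Here is compound P, `n1oc(nc1C1(CC1)NC(=O)c1c(C(OCC)=O)[c:3]([n:2](-[c:7]2[c:6](cc(c[cH:4]2)Cl)Cl)[n:8]1)-[c:1]1ccc(cc1)Cl)C(F)(F)F`, a pyrazole whose ring nitrogen N2 carries a dichlorophenyl ring through N2-C7. Next to the axis of compound P, C3 bears an aryl ring, N8 is bare, C6 bears a chlorine and C4 bears a hydrogen.

B: And the other one?

A: Here is compound Q, `c1cc[c:16](-[c:14]2[c:9](-[c:13]3[c:11](cc(Cl)c[cH:15]3)[Cl:12])[n:10]c(CCC(=O)O)o2)cc1`, an oxazole whose ring carbon C9 carries a dichlorophenyl ring through C13-C9. Next to the axis of compound Q, C14 bears an aryl ring, N10 is bare, C11 bears a chlorine and C15 bears a hydrogen.

B: Then both axes join a dichlorophenyl ring to an aromatic ring, with the same kinds of neighbour on each side. The difference at the axis itself is the atom on the heterocycle: a ring nitrogen in compound P, a ring carbon in compound Q.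

A: Yes. Each shows a rotation around the bond between two aromatic rings, by way of the flat form.

B: Where do the numbers come from?

A: Behind both geometries and energies stands a neural network potential, OrbMol v2.

B: Which atoms meet at the top in compound P?

A: At the saddle point C3 of compound P faces C4 and N8 faces C6. At the transition state, where C3 of compound P meets C4, C1···H4 is down to 2.20 Å. In the first minimum the twist about N2-C7 of compound P is about 70°, at the transition state 3°, in the second minimum about 75°. The bond C3-C1 links the pyrazole to a chlorophenyl ring. The group joined through C3-C1 of compound P turns as well.

B: And which meet in compound Q?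

A: In the flat form of compound Q C11 lines up with N10, and C15 with C14. On the edge where C11 of compound Q faces N10, the closest contact at the saddle point is Cl12···N10 at 2.91 Å. The twist about C13-C9 of compound Q is about 65° in the first minimum, 2° in the transition state and about 65° in the second minimum. The bond C14-C16 links the oxazole to a phenyl ring. C14-C16 of compound Q turns as well on the way.

B: What do the energies say?

A: Barriers count from the first minimum, as gas-phase electronic energy. The calculation shows a barrier of 12.5 kcal/mol for compound P and a barrier of 6.5 kcal/mol for compound Q. One starting conformer of each molecule was followed.

B: How do the steps end?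

A: The step of compound P ends 1.4 kcal/mol above its start. The end minus the start of compound Q comes to 0.1 kcal/mol, and the two count as level.

B: Is each path the only route across?

A: Each molecule has one located transition state here, and more may exist.

B: What level of theory stands behind the numbers?

A: The potential aims to copy ωB97M-V with def2-TZVPD.

B: Do the molecules share everything away from the axis?

A: The molecules differ in more than the groups beside the axis. Compound P carries an ethyl ester on its pyrazole, plus an amide leading to a cyclopropane that bears a trifluoromethyl oxadiazole, while compound Q carries a propanoic acid chain on its oxazole.

B: Then the comparison, with those groups in view.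

A: The barrier of compound P is 6.0 kcal/mol higher than that of compound Q.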